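The forecaster looked at `Fc1cccc([C:1]([CH:2]=[C:6]=[O:9])=[O:7])c1.C[C:3](C(F)(F)F)=[O:5]>>C[C@:3]1(C(F)(F)F)[O:7][C:1](c2cccc(F)c2)=[CH:2][C:6](=[O:9])[O:5]1` and reasoned that the ketene carbon C6 would be the natural target for a carbonyl oxygen. As drawn, from left to right, this step is a [4+2] cycloaddition of an alpha-oxoketene with a carbonyl compound to a 1,3-dioxin-4-one. Partner A is `[O:9]=[C:6]=[CH:2][C:1](=[O:7])c1cccc(F)c1`, which bears C1, C2, C6, O7 and O9, and partner B is `C[C:3](=[O:5])C(F)(F)F`, which bears C3 and O5.

As drawn, O7 ends up joined to C3 and O5 ends up joined to C6. C1 carries the fluorinated aryl ring, and C3 carries the methyl and trifluoromethyl groups. C2 is the one carbon with a hydrogen in the chain from O7 to C6. The product holds a six-membered ring with two oxygens in it. In the same drawing C1-C2 rises to a double bond, and O7-C1, C2-C6 and C3-O5 each drop to a single bond.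

The forecaster argued that the attack of O5 on C6 should open the event. It reasoned that C6-O5 should be partly formed at the saddle point while O7-C3 would still be long. The forecaster thought the trifluoromethyl group would make C3 a better target for O7, and it reasoned that the same group would drain some lone-pair density from O5. The forecaster mistakenly held that an attacking oxygen using an in-plane lone pair should close the ring without strongly disrupted cyclic overlap (such a closure is in fact pseudopericyclic, with the cyclic overlap interrupted), and it judged that this would keep the intrinsic cost down. It expected the approach of the ketone beside the trifluoromethyl group to add to the barrier. The forecaster concluded that a transition state with one bond ahead of the other and a clearly exothermic closure would sit between the extremes, central on the path.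

Three questions now stand open: how high the climb is, how long the two new bonds are at the saddle point, and where that point lies on the path. The level is ωB97M-V/def2-TZVP//B3LYP-D3(BJ)/def2-SVP in the gas phase and the energies are given in electronic energy, unless something else is named; a barrier is counted from the separated molecules. For the climb to the saddle point, the calculation gives a barrier in electronic energy above the separated molecules at ωB97M-V/def2-TZVP//B3LYP-D3(BJ)/def2-SVP in the gas phase that comes to 2.2 kcal/mol. The blind forecast of 14.0 kcal/mol for the barrier in electronic energy above the separated molecules at ωB97M-V/def2-TZVP//B3LYP-D3(BJ)/def2-SVP in the gas phase was 11.8 kcal/mol too high.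

That saddle point has a single imaginary frequency of 196i cm-1, and the path runs in one stage. The ring-closing distances come next. The optimised structure has O7-C3 measuring 2.05 Å at the transition state. The forecast of 2.35 Å for O7-C3 was 0.30 Å too long. On the other side of the ring it has C6-O5 measuring 2.05 Å. The forecast of 1.85 Å for C6-O5 was 0.20 Å too short. The finished ring has O7-C3 measuring 1.42 Å at the product end of the path and C6-O5 measuring 1.39 Å.

What does it cost to bring the two molecules into their saddle-point shapes? Here the electronic distortion energy of partner B at B3LYP-D3(BJ)/def2-SVP in the gas phase, 5.5 kcal/mol, is smaller than that of partner A, 12.5 kcal/mol. Held in those shapes, the two partners show an electronic interaction energy of -22.3 kcal/mol between the two distorted partners at the transition state at B3LYP-D3(BJ)/def2-SVP in the gas phase. Of the two possible orbital pairings, the gap from the HOMO of partner A to the LUMO of partner B at B3LYP-D3(BJ)/def2-SVP, 5.5 eV, is smaller than the gap from the HOMO of partner B to the LUMO of partner A at B3LYP-D3(BJ)/def2-SVP, 5.8 eV. The whole step, from start to finish, comes with a -30.6 kcal/mol reaction energy in electronic energy between the separate, relaxed molecules of the two sides at ωB97M-V/def2-TZVP//B3LYP-D3(BJ)/def2-SVP in the gas phase.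

How far have the bonds come? For this question, bond orders are Wiberg bond orders in the IAO basis and charges are IAO charges, at B3LYP-D3(BJ)/def2-SVP. In the calculation the two new bonds stand at a bond order of 0.24 for O7-C3 at the transition state and a bond order of 0.22 for C6-O5. Inside partner A, the chain has reached a bond order of 1.23 for C1-C2, a bond order of 1.54 for O7-C1 and a bond order of 1.42 for C2-C6. The carbonyl of partner B has a bond order of 1.62 for C3-O5, and the ketene end of partner A has a bond order of 2.08 for O9-C6. O7-C3 has covered 24% of the way to its product bond order, and C6-O5 has covered 23% of the way to its product bond order. The two forming bonds have made 24% of their change in bond order on average.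

That leaves the place of the saddle point on the path. The blind forecast that the transition state would be central does not hold: the saddle point is early.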